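`CO/[CH:2]=[CH:3]\[CH:7]=[CH2:9].c1coc([CH:6]=[O:1])n1`

Two bonds have to form in this step, C9-C6 and C2-O1, and you can read them off the drawing: `CO/[CH:2]=[CH:3]\[CH:7]=[CH2:9].c1coc([CH:6]=[O:1])n1>>CO[C@@H:2]1[CH:3]=[CH:7][CH2:9][C@H:6](c2ncco2)[O:1]1`. C9-C7, C3-C2 and C6-O1 each drop to a single bond, and C7-C3 rises to a double bond. What closes? A ring of six atoms: O1, C2, C3, C7, C9 and C6, with the methoxy group on C2 and the five-membered ring of the aldehyde on C6. The step drawn here, read from left to right, is a hetero-Diels-Alder reaction of a diene with a heterodienophile. The transition state is exo, and its reacting atoms form a ring of six atoms.

Now the question for today: how high is the barrier of this step? Is that one number? Which kind of energy do you quote, and from which starting point do you count? Let us fix a convention. For now, energies are given in electronic energy at ωB97M-V/def2-TZVP//B3LYP-D3(BJ)/def2-SVP in the gas phase and a barrier is counted from the separated molecules, unless something else is named. On that footing the step has a barrier that comes to 18.1 kcal/mol in electronic energy above the separated molecules at ωB97M-V/def2-TZVP//B3LYP-D3(BJ)/def2-SVP in the gas phase.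

Take the kinds of energy one at a time. Zero-point energy is the vibrational energy that a molecule keeps even in its lowest vibrational state. Counting it in, the step has a barrier that comes to 20.3 kcal/mol in electronic energy with zero-point energy above the separated molecules at ωB97M-V/def2-TZVP//B3LYP-D3(BJ)/def2-SVP in the gas phase. Enthalpy comes next, with a barrier that comes to 19.1 kcal/mol in enthalpy above the separated molecules at ωB97M-V/def2-TZVP//B3LYP-D3(BJ)/def2-SVP in the gas phase. Going from electronic energy to enthalpy at B3LYP-D3(BJ)/def2-SVP in the gas phase moves the barrier, counted from the separated molecules, by 1.0 kcal/mol: the two values count as about the same. What of free energy? There you meet a barrier that comes to 34.9 kcal/mol in free energy (harmonic, 1 atm) above the separated molecules at ωB97M-V/def2-TZVP//B3LYP-D3(BJ)/def2-SVP in the gas phase. Going from electronic energy to free energy (harmonic, 1 atm) at B3LYP-D3(BJ)/def2-SVP in the gas phase raises the barrier, counted from the separated molecules, by 16.8 kcal/mol. The treatment of the low modes is the next choice, and here the step shows a barrier that comes to 34.9 kcal/mol in free energy (low modes after Grimme, 1 atm) above the separated molecules at ωB97M-V/def2-TZVP//B3LYP-D3(BJ)/def2-SVP in the gas phase. Last comes the standard state. The harmonic treatment gives a barrier that comes to 33.0 kcal/mol in free energy (harmonic, 1 M) above the separated molecules at ωB97M-V/def2-TZVP//B3LYP-D3(BJ)/def2-SVP in the gas phase. The Grimme treatment gives a barrier that comes to 33.0 kcal/mol in free energy (low modes after Grimme, 1 M) above the separated molecules at ωB97M-V/def2-TZVP//B3LYP-D3(BJ)/def2-SVP in the gas phase.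

Now the other question: from where do you count? The two partners can form a complex, and that minimum at the reactant end of the path is a starting point of its own. From it, the calculation assigns the step a barrier that comes to 21.8 kcal/mol in electronic energy above the complex of the two partners at ωB97M-V/def2-TZVP//B3LYP-D3(BJ)/def2-SVP in the gas phase. From the same complex you can also quote a barrier that comes to 24.8 kcal/mol in free energy (low modes after Grimme, 1 atm) above the complex of the two partners at ωB97M-V/def2-TZVP//B3LYP-D3(BJ)/def2-SVP in the gas phase. How far apart do the two starting points lie? Counted from the complex of the two partners the barrier in electronic energy at B3LYP-D3(BJ)/def2-SVP in the gas phase is 6.7 kcal/mol higher than counted from the separated molecules. Keep basis-set superposition in mind: with a double-zeta basis, partners that sit close use each other's basis functions, so the complex and the saddle point both come out a few kcal/mol too low relative to the separated molecules.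

Where does the step lead? The step has a reaction energy that comes to -18.6 kcal/mol in electronic energy between the minima at the two ends of the path at B3LYP-D3(BJ)/def2-SVP in the gas phase. It also has a reaction energy that comes to -25.1 kcal/mol in electronic energy between the minima at the two ends of the path at ωB97M-V/def2-TZVP//B3LYP-D3(BJ)/def2-SVP in the gas phase.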